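The bonds to be made and broken in `C[N+:7](C)([CH2:8][CH3:5])[CH-:2]C1CCC1>>[CH2:5]=[CH2:8].C[N:7](C)[CH2:2]C1CCC1` are H5-C2, which forms, and H5-C5 and C8-N7, which break. The step drawn here, read from left to right, is an alpha',beta elimination of a free ammonium ylide over five centres, the ylide carbon taking the beta hydrogen, giving an alkene and a tertiary amine. The reactant `[CH3:5][CH2:8][N+:7](C)(C)[CH-:2]C1CCC1` is a neutral molecule with two opposite formal charges on neighbouring atoms. N7 carries the positive charge and four carbon substituents: two methyl groups, the ethyl group through C8, and C2. C2 carries the negative charge, and besides N7 it bears one hydrogen and a cyclobutyl group, a four-membered ring of carbon atoms. Within the ethyl group, C8 is the methylene carbon joined to N7, and C5 is the terminal methyl carbon, with H5 among its three hydrogens. C5-C8 rises to a double bond, and the two carbons depart as ethene, `[CH2:5]=[CH2:8]`. In the amine `C[N:7](C)[CH2:2]C1CCC1`, N7 is neutral and bears three carbon substituents, and C2 is now a methylene carbon whose second hydrogen is the former H5. The geometries come from B3LYP-D3(BJ)/def2-SVP; the barriers, electronic energies in the gas phase, count from the reactant at its lowest located minimum. +7.9 kcal/mol: by so much this step's barrier moves from B3LYP-D3(BJ)/def2-SVP, 5.5 kcal/mol, to ωB97M-V/def2-TZVP, 13.4 kcal/mol. The median move among 35 steps of its class computed alike is +9.1 kcal/mol; the middle eight tenths reach from +6.4 kcal/mol to +10.0 kcal/mol: this step lies inside that span. Take the barrier at B3LYP-D3(BJ)/def2-SVP of a next step computed alike and add the median of its class; the barrier at ωB97M-V/def2-TZVP should lie within 2.7 kcal/mol of that: it held in eight of ten or more of these steps. The bare distance between this step's two barriers is 7.9 kcal/mol; counting the median in, the sum is 14.6 kcal/mol, the distance 1.2 kcal/mol: within the allowance. This step is one of the 35 steps counted.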